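Read from the structures, the reacting atoms of `C/[N+:4]([CH2-:8])=[CH:9]/[C:1](C)=O.FC(F)(F)[CH:7]=[CH2:6]>>C[N:4]1[CH2:8][CH2:6][C@H:7](C(F)(F)F)[C@H:9]1[C:1](C)=O` carry an acetyl group on C9, a trifluoromethyl group on C7, a methyl group on N4, and hydrogen atoms alone on the two carbons C8 and C6. The step drawn here, read from left to right, is a 1,3-dipolar cycloaddition of an azomethine ylide to an alkene. The ylide `C/[N+:4]([CH2-:8])=[CH:9]/[C:1](C)=O` has a reacting chain of three atoms: C8, N4 and C9. C8 is a methylene end with a formal negative charge, and N4 bears the formal positive charge and the methyl group. A double bond joins N4 to C9. C9 holds one hydrogen and is bonded to the carbonyl carbon C1, which bears a methyl group and the carbonyl oxygen. The acetyl group therefore stands directly on one end of the three-atom chain, and the other end has no substituent. The alkene `FC(F)(F)[CH:7]=[CH2:6]` has two reacting carbons: C6 is a terminal methylene, and C7 holds one hydrogen and the trifluoromethyl group. The three fluorine atoms sit on the carbon next to C7, which is itself outside the reacting atoms. Two bonds form between the two molecules. C9-C7 joins the end of the ylide that bears the acetyl group to the alkene carbon that bears the trifluoromethyl group, and C8-C6 joins the methylene end of the ylide to the terminal methylene of the alkene. C7-C6 drops to a single bond. The double bond of the ylide is likewise a single bond in the product, and the two formal charges are absent there. The product `C[N:4]1[CH2:8][CH2:6][C@H:7](C(F)(F)F)[C@H:9]1[C:1](C)=O` is a saturated five-membered ring of N4, C8, C6, C7 and C9. Around this ring, N4 keeps its methyl group, C9 holds the acetyl group, C7 holds the trifluoromethyl group, and C8 and C6 are ring methylenes. C9 and C7 are adjacent stereocentres as drawn, each with one hydrogen. The transition state of this path has the endo shape, with the acetyl carbonyl group s-cis to the N4-C9 double bond. A bond's progress is the share made of its change in Wiberg bond order from end to end of the path; the energies, electronic, in the gas phase, at B3LYP-D3(BJ)/def2-SVP, count from the complex of the two partners. The barrier comes to 4.5 kcal/mol, the reaction energy to -41.6 kcal/mol. At the saddle point C9-C7 measures 2.55 Å (bond order 0.20) and C8-C6 measures 2.26 Å (bond order 0.34). 26%: so far, on the mean, the two forming bonds have come at the saddle point; over 258 steps of the class, computed alike, the median is 27%, and the middle eight tenths run from 20% to 30%: this step lies inside that span. These steps split at their median reaction energy, -43.0 kcal/mol: the more downhill half has its saddle points at a median of 26%, the other half at 27%: within a point of each other: in this class the two halves do not part; this step is of the less downhill half. Three classes, computed alike and ordered by their median reaction energies, each with that median and, behind it, the median of how far the bonds have come at its saddle points: this step's class, 258 steps: -43.0 kcal/mol, 27%; a four-electron ring opening of a 2H-oxete, 209 steps: -27.6 kcal/mol, 48%; a [1,7]-sigmatropic hydrogen shift, 67 steps: -3.7 kcal/mol, 49%. Eight of ten or more of the steps of this step's class keep within 7 points of its median; allow for as much on a next step of the class.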